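All four paths start from the same two molecules. One is `F/[CH:8]=[CH:4]/[CH:9]=[CH2:1]`, with fluorine on C8 and the double bonds C8-C4 and C9-C1. The other is `COC(=O)C[CH:5]=[O:6]`, whose aldehyde group holds the double bond C5-O6 and whose C5 carries the methylene that leads to the ester group. The diene ends, C8 and C1, must bond to the carbonyl ends, C5 and O6, and a six-membered ring with one oxygen closes.

The two molecules can meet in two orientations. The ortho orientation is drawn as `F/[CH:8]=[CH:4]/[CH:9]=[CH2:1].COC(=O)C[CH:5]=[O:6]>>COC(=O)C[C@@H:5]1[C@@H:8](F)[CH:4]=[CH:9][CH2:1][O:6]1`. Here C8-C5 and C1-O6 form, and the fluorine-bearing ring carbon stands next to C5. The meta orientation is drawn as `F/[CH:8]=[CH:4]/[CH:9]=[CH2:1].COC(=O)C[CH:5]=[O:6]>>COC(=O)C[C@H:5]1[CH2:1][CH:9]=[CH:4][C@@H:8](F)[O:6]1`. Here C1-C5 and C8-O6 form, and C8 bears both fluorine and the ring oxygen. In each drawing C4-C9 rises to a double bond, while C8-C4, C9-C1 and C5-O6 drop to single bonds.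

Each orientation also has an exo and an endo form. The drawn ortho products differ in their configuration at C5, the drawn meta products at C8. Four names result: exo ortho, endo meta, endo ortho and exo meta. What do their transition states look like, how high is each barrier, and what goes along with it?

Start with the new bonds, at the point where the reacting atoms form a ring of six atoms. By bond order is meant the Wiberg bond order in the IAO basis, by charge the IAO charge, at B3LYP-D3(BJ)/def2-SVP. On the exo ortho side, C8-C5 stands at 46% of its change in bond order at the transition state of the exo ortho path, and C1-O6 stands at 37% of its change in bond order. Turning to the other orientation, C1-C5 stands at 48% of its change in bond order at the transition state of the endo meta path, and C8-O6 stands at 30% of its change in bond order. Back in the ortho orientation, C8-C5 stands at 47% of its change in bond order at the transition state of the endo ortho path, and C1-O6 stands at 38% of its change in bond order. The fourth name completes the set: C1-C5 stands at 46% of its change in bond order at the transition state of the exo meta path, and C8-O6 stands at 29% of its change in bond order.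

How high do these four transition states stand above the two starting molecules? What follows is electronic energy at ωB97M-V/def2-TZVP on geometries from B3LYP-D3(BJ)/def2-SVP in the gas phase, with each barrier counted from the separated molecules, wherever nothing else is named. The calculation places them as follows: in rising order of the barrier in electronic energy above the separated molecules at ωB97M-V/def2-TZVP//B3LYP-D3(BJ)/def2-SVP in the gas phase: the endo meta path, 19.7 kcal/mol, and the exo meta path, 19.8 kcal/mol, about the same; the exo ortho path, 23.6 kcal/mol, and the endo ortho path, 24.1 kcal/mol, about the same. The two meta paths invite a direct look, and the barrier in electronic energy above the separated molecules at ωB97M-V/def2-TZVP//B3LYP-D3(BJ)/def2-SVP in the gas phase of the exo meta path and that of the endo meta path lie 0.1 kcal/mol apart, which counts as about the same. The endo meta path and the exo meta path lie too close to name a winner. Across the two orientations, the barrier in electronic energy above the separated molecules at ωB97M-V/def2-TZVP//B3LYP-D3(BJ)/def2-SVP in the gas phase of the exo ortho path lies 3.9 kcal/mol above that of the endo meta path, and the barrier in electronic energy above the separated molecules at ωB97M-V/def2-TZVP//B3LYP-D3(BJ)/def2-SVP in the gas phase of the endo ortho path lies 4.4 kcal/mol above that of the endo meta path.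

Where along the path does each transition state stand? The transition state of the exo ortho path is central, and the transition state of the endo ortho path is central. In the meta orientation, the transition state of the endo meta path is early, and the transition state of the exo meta path is early.

Which new bond has come further in the meta orientation? C1-C5 is further along than C8-O6 at the transition state of the endo meta path, and at the transition state of the exo meta path, C1-C5 is further along than C8-O6.

What charge do the diene ends carry? The computed structure has 0.13 e on C8 at the transition state of the exo ortho path and -0.13 e on C1. The same two atoms carry 0.29 e on C8 at the transition state of the endo meta path and -0.30 e on C1.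

Now the products of the four paths. In rising order of the reaction energy in electronic energy between the separate, relaxed molecules of the two sides at ωB97M-V/def2-TZVP//B3LYP-D3(BJ)/def2-SVP in the gas phase: the exo meta path, -38.6 kcal/mol; the endo meta path, -37.5 kcal/mol; the exo ortho path, -29.4 kcal/mol, and the endo ortho path, -29.1 kcal/mol, about the same. Does the reaction energy go along with the barrier here? Among the four paths, in every pair that differs in both, the lower barrier in electronic energy above the separated molecules at ωB97M-V/def2-TZVP//B3LYP-D3(BJ)/def2-SVP in the gas phase goes with the lower reaction energy between the separate, relaxed molecules of the two sides.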